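`CO/[CH:2]=[CH:1]/[CH:4]=[CH2:8].O=C/[CH:3]=[CH:9]/C(F)(F)F`

On seeing the two structures, the forecaster thought of a cycloaddition in which both new carbon-carbon bonds would close in one step. We retell its argument here before any number goes on the whiteboard. The forecaster reasoned that a methoxy group at one end of the four-carbon chain should push electron density toward the remote end of that chain. It reasoned that C8 should therefore be the nucleophilic carbon. On the other molecule, the forecaster argued that the formyl group should draw density away from the carbon beta to it, and that this carbon would be C9. From these two thoughts the forecaster concluded that C8-C9 should be the shorter contact at the saddle point, and that C2-C3 would be the longer one. The forecaster judged that such a donor and acceptor pairing should keep the barrier small, and that the saddle point would come early along the way.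

Now we draw what the structures themselves say. To fix the names, partner A is `[CH2:8]=[CH:4]/[CH:1]=[CH:2]/OC`, which bears C1, C2, C4 and C8, and partner B is `O=C/[CH:3]=[CH:9]/C(F)(F)F`, which bears C3 and C9. In the product, `CO[C@@H:2]1[CH:1]=[CH:4][CH2:8][C@H:9](C(F)(F)F)[C@H:3]1C=O`, we count a six-membered ring. C8-C9 forms and C2-C3 forms. The drawn double bonds shift as well: C8-C4 drops to a single bond, C1-C2 drops to a single bond, and C9-C3 drops to a single bond, while C4-C1 rises to a double bond. The methoxy group stands on C2, the formyl group on C3, the trifluoromethyl group on C9. At the saddle point the reacting atoms form a ring of six atoms, and the arrangement we follow is the exo one, with the formyl group s-cis to the C9-C3 double bond.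

Let us begin with geometry. For the contact between the unsubstituted chain end and the carbon that bears the trifluoromethyl group, the optimised structure has a C8-C9 distance of 2.04 Å at the transition state. On that length, the forecast of 2.05 Å for C8-C9 is 0.01 Å longer than the calculated value and counts as a hit. Next we look across the ring, where the calculation finds a C2-C3 distance of 2.71 Å. The forecast of 2.65 Å for C2-C3 is 0.06 Å shorter than the calculated value and counts as a hit.

How far have the bonds come at this point? We need a convention for that question: bond orders are Wiberg bond orders in the IAO basis and charges are IAO charges, at B3LYP-D3(BJ)/def2-SVP. With it, C8-C9 has made 45% of its change in bond order at the transition state, and C2-C3 has made 16% of its change in bond order. We also note that on average the two forming bonds stand at 30% of their change in bond order. As for the position of the saddle point along the path, the blind forecast that the transition state would be early holds: this is an early transition state.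

We can ask about electron flow between the two molecules too. In the computed populations partner A has given up 0.26 e of charge at the transition state, and partner B has taken up 0.26 e of charge at the transition state. The frontier orbitals are worth a line on the whiteboard: the gap from the HOMO of partner A to the LUMO of partner B at B3LYP-D3(BJ)/def2-SVP, 3.0 eV, is smaller than the gap from the HOMO of partner B to the LUMO of partner A at B3LYP-D3(BJ)/def2-SVP, 7.2 eV.

What remains is the height of the climb, and for that we state our convention once: the level is ωB97M-V/def2-TZVP//B3LYP-D3(BJ)/def2-SVP in the gas phase and the energies are given in electronic energy, unless something else is named; a barrier is counted from the separated molecules. On the geometry level itself we can split the climb into its parts: the 14.5 kcal/mol of electronic energy to distort partner A, the 12.6 kcal/mol of electronic energy to distort partner B and the electronic interaction energy of -23.4 kcal/mol between them add up to the barrier of 3.7 kcal/mol in electronic energy above the separated molecules at B3LYP-D3(BJ)/def2-SVP in the gas phase. With the energy refined on that same geometry, the calculation gives a 12.1 kcal/mol barrier in electronic energy above the separated molecules at ωB97M-V/def2-TZVP//B3LYP-D3(BJ)/def2-SVP in the gas phase. For this last number, the blind forecast of 12.0 kcal/mol for the barrier in electronic energy above the separated molecules at ωB97M-V/def2-TZVP//B3LYP-D3(BJ)/def2-SVP in the gas phase lies 0.1 kcal/mol under the calculated value and counts as a hit.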